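`C/[CH:8]=[C:1](\C#N)[O:4][B:2](C)C.C[CH:6]=[O:7]`

Ring of six atoms to keep in view, in drawn order: C8, C1, O4, B2, O7, C6, with C6 closing back onto C8. The reaction as drawn is `C/[CH:8]=[C:1](\C#N)[O:4][B:2](C)C.C[CH:6]=[O:7]>>C[C@@H:8]([C:1](C#N)=[O:4])[C@@H:6](C)[O:7][B:2](C)C`. The step drawn here, read from left to right, is an aldol addition of a boron enolate to an aldehyde over a ring of six in which boron passes from the enolate's oxygen to the aldehyde's.

Left side, two molecules. The boron enolate `C/[CH:8]=[C:1](\C#N)[O:4][B:2](C)C` has a double bond between C8 and C1, a methyl group on C8 and a cyano group on C1. O4 links C1 to B2, and B2 carries two methyl groups. The partner `C[CH:6]=[O:7]` is acetaldehyde: C6 is its carbonyl carbon, O7 its carbonyl oxygen, and a methyl group sits on C6. Right side, one molecule: `CB(C)O[C@H](C)[C@@H](C)C(=O)C#N`. No atom on either side carries a formal charge as drawn.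

New on the product side: C8-C6 forms, joining the two carbon chains, and B2-O7 forms. O4-B2 breaks, and O4 is left bonded to C1 alone. C1-O4 rises to a double bond. C8-C1 drops to a single bond, and O7-C6 drops to a single bond. C1 is now a carbonyl carbon with the cyano group on it, and O7 bridges C6 and the dimethylboron unit. C8 and C6 are both stereocentres in the drawn product, each bearing a methyl group and a hydrogen.

Each reaction energy is the difference between the separate, relaxed molecules of the two sides: what the product side has, less what the reactant side has; the geometries, the harmonic frequencies and the energies all come from one level, B3LYP-D3(BJ)/def2-SVP in the gas phase; the class is one in which two molecules become one. This step's reaction energy is -22.9 kcal/mol in electronic energy and -18.9 kcal/mol with zero-point energy: a correction of +4.0 kcal/mol. Zero-point energy is what vibrations hold even at absolute zero; two molecules end as one, so free motion has turned into further vibrations, and the product side holds more zero-point energy. Over all 22,029 computed steps in which two molecules become one, whatever their class, none larger than 28 non-hydrogen atoms, around a median of +4.5 kcal/mol, four in five of the corrections lie from +3.4 kcal/mol to +5.6 kcal/mol; without a class to go by, the estimate is the electronic reaction energy plus 4.5 kcal/mol, give or take 1.1 kcal/mol. That margin comes from the classes counted, most of them cycloadditions, and holds less often outside them. Set apart as this class, 54 counted steps show a median correction of +4.2 kcal/mol, with +3.5 kcal/mol to +4.8 kcal/mol for four in five; this step's own correction lies inside that range. On a further step of the class the estimate of the reaction energy with zero-point energy is its electronic reaction energy plus 4.2 kcal/mol, give or take 0.7 kcal/mol (how far that range reaches from its median); a margin here is on the correction alone, not on the reaction energy's own accuracy. On this step, by the count of molecules alone, -22.9 kcal/mol plus 4.5 kcal/mol gives -18.4 kcal/mol, 0.5 kcal/mol from the computed -18.9 kcal/mol: inside the count's margin of 1.1 kcal/mol. The class's rule yields -22.9 kcal/mol plus 4.2 kcal/mol, that is -18.7 kcal/mol, and leaves 0.2 kcal/mol to the computed -18.9 kcal/mol: inside the class's margin of 0.7 kcal/mol; on this step the class's rule is the closer of the two.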